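Start with what the forecaster could see: the structures, the bonds that change, the level, the medium and what was asked. It could see no number from the calculation.

The step as drawn: `C(OC(CN(C(c1c([C@](OCC(F)(F)F)([NH+:6]2CCCC2)[O-:3])[nH]c(n1)-c1ccccc1)=O)Cc1ccccc1)=O)C.c1[nH:5][c:8](=[O:2])ccc1>>c1cc(ccc1)CN(CC(=O)OCC)C(c1c([C@@]([N:6]2CCCC2)(OCC(F)(F)F)[OH:3])[nH]c(-c2ccccc2)n1)=O.[OH:2][c:8]1[n:5]cccc1`. The drawing shows a proton relay via 2-pyridone that turns a zwitterionic tetrahedral adduct into the neutral form.

Reading the drawing first. In the substrate, one carbon carries O3, the trifluoroethoxy group, N6 and the imidazole ring. O3 bears the formal negative charge. N6 bears the formal positive charge and H6, and it belongs to a saturated five-membered ring. In the pyridone, H5 is bonded to N5 and O2 is bonded to C8. On the product side, O3-H5 forms and H6-O2 forms, while N6-H6 breaks and N5-H5 breaks. Two bonds to hydrogen form and two break. Both formal charges are absent from the drawn products, and the second product has the former H6 on O2 and a bare N5.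

The forecaster reasoned that the charge-separated adduct would have little to stabilise it apart from the pyridone and internal contacts. It expected neutralising the charges to be strongly downhill, even after paying for what it mistook for the less favourable tautomer of the shuttle; in the gas phase, the free hydroxypyridine is slightly more stable than the pyridone. The forecaster judged that O3 would remain a strong base despite the trifluoroethoxy group. It also judged that H5 on the pyridone nitrogen would be fairly acidic. The forecaster inferred the height of the barrier from that driving force.

The forecaster pictured an uneven transfer at the transition state. It reasoned that O3 should pull H5 first because the driving force would lie there. It expected H5 to be close to shared between N5 and O3. It expected H6 to remain largely on N6, and it expected O2 to be only beginning to take that proton. The H6-O2 distance was thought to be longer than a shared proton would give. It guessed a single figure for the barrier and a single length for each new bond.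

Now for the numbers. The source of the energies and structures is a neural network potential named OrbMol v2. The scale is gas-phase free energy (298 K and 1 atm, low modes treated after Grimme), from the minimum on the reactant side, save where noted; at the reactant end the molecules lie together as one complex. On the height of the step, the calculation arrives at a barrier that comes to 1.3 kcal/mol. The blind forecast of 3.0 kcal/mol for the barrier lies 1.7 kcal/mol over the calculated value. One starting conformer stands behind the barrier.

Geometry next, with the two breaking bonds up front. Wiberg bond orders were computed with GFN2-xTB. The reactants have N5-H5 of length 1.05 Å at the start of the path and N6-H6 measuring 1.05 Å at the path's start. The saddle point has N5-H5 of length 1.34 Å at the transition state and N6-H6 measuring 1.10 Å in the transition state. Side by side, N6-H6 at the saddle, 1.10 Å, is shorter than N5-H5, 1.34 Å. In terms of bond order, the same structure carries an N5-H5 bond order of 0.37 at the saddle and an N6-H6 bond order of 0.69. On the pyridone ring, the calculation also has an O2-C8 bond order of 1.36.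

On to the new bond at O3. The transition state pairs an O3-H5 bond order of 0.50 with an O3-H5 separation of 1.15 Å at the saddle point. The forecast of 1.20 Å for O3-H5 is 0.05 Å longer than the calculated value. The finished bond shows O3-H5 of length 0.99 Å at the end of the path.

That leaves the new bond at O2. Its final form has an H6-O2 separation of 1.00 Å at the product end of the path. The optimised saddle point carries an H6-O2 bond order of 0.20 in the transition state and H6-O2 measuring 1.48 Å at the saddle. The guess of 1.50 Å for H6-O2 is 0.02 Å longer than the calculated value. The potential was trained to match ωB97M-V in def2-TZVPD. The energy of the saddle point was lowered by three tenths of a kcal/mol, a correction fitted to DFT on related steps.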